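Question: what are the barrier, the lengths of the two breaking bonds and the position of the transition state for the step `N#C[C:5]1=[C:6](c2ccc(F)cc2)[C@H:4]2O[C@@H:8]1[CH:7]=[CH:3]2>>N#C[c:5]1[c:6](-c2ccc(F)cc2)[cH:4]o[cH:8]1.[CH:3]#[CH:7]`?

The forecaster saw these structures, the bonds that change, the level and the medium; it saw no number of the calculation. The step drawn here, read from left to right, is a retro-Diels-Alder loss of an alkyne from a 7-oxanorbornadiene to a furan. In `N#C[C:5]1=[C:6](c2ccc(F)cc2)[C@@H:4]2[CH:3]=[CH:7][C@H:8]1O2` the oxygen bridges C4 and C8, C5 carries the cyano group and C6 carries the fluorophenyl group. C6-C5 is drawn double, and C7-C3 is drawn double as well. The bonds C4-C3 and C8-C7 break, which frees `C#C` and leaves the furan `N#Cc1cocc1-c1ccc(F)cc1`.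

The forecaster reasoned that gaining the furan ring should lower the energy of the transition state. It expected the triple bond of the departing fragment to be costly to assemble from two doubly bonded carbons. The bridgehead carbons C4 and C8 would also have to rehybridize as the two bonds stretched. The forecaster thought that the cyano and fluorophenyl groups should shave only a little from the barrier, through their conjugation with the ring double bond and with the emerging furan.

For the geometry, the forecaster argued that both breaking bonds should be well stretched at the transition state, since the stabilization of the furan should arrive only once the pi system had largely reorganized. The forecaster thought that the cyano group on C5 should withdraw electron density from the side of C8, and it expected C8-C7 to be slightly longer than C4-C3. The forecaster concluded that the transition state would be central, since the two bonds should be stretched yet short of broken.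

The level is B3LYP-D3(BJ)/def2-SVP in the gas phase and the energies are given in electronic energy, unless something else is named; a barrier is counted from the minimum at the reactant end of the path. For the step as drawn, the calculation finds a 13.9 kcal/mol reaction energy in electronic energy between the minima at the two ends of the path at B3LYP-D3(BJ)/def2-SVP in the gas phase. The transition state is reached over a barrier in electronic energy above the minimum at the reactant end of the path at B3LYP-D3(BJ)/def2-SVP in the gas phase that comes to 40.1 kcal/mol. The blind forecast of 36.0 kcal/mol for the barrier in electronic energy above the minimum at the reactant end of the path at B3LYP-D3(BJ)/def2-SVP in the gas phase was 4.1 kcal/mol too low.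

Now the bond on the side of C6. The optimised structures have C4-C3 at 1.55 Å at the reactant end of the path and C4-C3 at 2.19 Å at the transition state. The forecast of 2.17 Å for C4-C3 was 0.02 Å too short, which counts as a hit.

The bond on the side of C5 comes next, with C8-C7 at 1.55 Å at the reactant end of the path and C8-C7 at 2.14 Å at the transition state. The forecast of 2.22 Å for C8-C7 was 0.08 Å too long, which counts as a hit. C4-C3 at the transition state, 2.19 Å, is longer than C8-C7, 2.14 Å.

The bond orders are of Wiberg's kind, in the IAO basis and the charges are IAO charges. The bond order of C4-C3 at the transition state, 0.37, and that of C8-C7, 0.39, are about the same. In the ring that becomes the furan, the saddle point has C4-C6 with a bond order of 1.29 at the transition state, C5-C8 with a bond order of 1.25 and C6-C5 with a bond order of 1.38. The departing fragment shows C7-C3 with a bond order of 2.50. Its carbons carry charges as well, starting with C3 with a charge of -0.16 e at the reactant end of the path and C3 with a charge of -0.21 e at the transition state. The partner atom has C7 with a charge of -0.15 e at the reactant end of the path and C7 with a charge of -0.21 e at the transition state.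

What remains is the position of the transition state on the path. Along the path the bonds change in one stage. C4-C3 has covered 62% of the way to its product bond order at the transition state, and C8-C7 has covered 60% of the way to its product bond order. C4-C3 and C8-C7 are about equally far along at the transition state. The two breaking bonds have made 61% of their change in bond order on average at the transition state. The blind forecast that the transition state would be central does not hold: this is a late transition state.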